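`COC(=O)C[C@:1]12O[C@H:5]([CH:9]=[CH:4]1)[C:2](C(F)(F)F)=[C:6]2C(F)(F)F>>COC(=O)C[c:1]1o[cH:5][c:2](C(F)(F)F)[c:6]1C(F)(F)F.[CH:4]#[CH:9]`

`FC(F)(F)[C:2]1=[C:6](C(F)(F)F)[C@@:1]2(c3ccco3)O[C@@H:5]1[CH:9]=[CH:4]2>>FC(F)(F)[c:2]1[c:6](C(F)(F)F)[c:1](-c2ccco2)o[cH:5]1.[CH:4]#[CH:9]`

The two reactions drawn here belong to one class: read from left to right, each is a retro-Diels-Alder loss of an alkyne from a 7-oxanorbornadiene to a furan.

Both reactions start from the same bicyclic skeleton, and the same atoms react in each. Two bridgehead carbons, C1 and C5, are tied together by three bridges: a single oxygen atom, the pair C4 and C9 joined by a double bond with nothing but hydrogen on it, and the pair C6 and C2 joined by a double bond with a trifluoromethyl group on each carbon. C4 and C6 are attached to C1, while C9 and C2 are attached to C5, which carries a hydrogen.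

In the (methoxycarbonyl)methyl member and the 2-furyl member alike, C1-C4 breaks and C5-C9 breaks. The five-membered ring that holds the oxygen is rewired: C1-C6 rises to a double bond, C2-C5 rises to a double bond, and C6-C2 drops to a single bond. C9-C4 becomes a triple bond.

The one group that changes sits directly on C1, an atom that loses a bond. In the (methoxycarbonyl)methyl member, C1 carries a methylene carbon bearing a methyl ester. In the 2-furyl member, C1 carries a furan ring through the ring carbon next to its oxygen.

Each reaction gives acetylene from C4 and C9. The other product is a furan with the varied group on C1: an ester side chain in the (methoxycarbonyl)methyl member, a second furan ring in the 2-furyl member.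

No structure is optimised anew for either level: the geometries are those of B3LYP-D3(BJ)/def2-SVP; a barrier means, for both members, the height above the reactant at its lowest located minimum; which barrier is the lower is said only for gaps over 1.0 kcal/mol; every barrier below is an electronic energy in the gas phase.

At B3LYP-D3(BJ)/def2-SVP, the (methoxycarbonyl)methyl member has a barrier of 36.2 kcal/mol and the 2-furyl member one of 33.7 kcal/mol: the two lie 2.5 kcal/mol apart, and the 2-furyl member has the lower barrier.

For the (methoxycarbonyl)methyl member the barrier at ωB97M-V/def2-TZVP is 40.9 kcal/mol, for the 2-furyl member it is 39.9 kcal/mol; at 1.0 kcal/mol apart the two are too close to call.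

Going from B3LYP-D3(BJ)/def2-SVP to ωB97M-V/def2-TZVP, the barrier of the (methoxycarbonyl)methyl member moves by +4.7 kcal/mol, that of the 2-furyl member by +6.2 kcal/mol; the gap between the two, counted as the 2-furyl member's barrier less the (methoxycarbonyl)methyl member's, changes from -2.5 kcal/mol to -1.0 kcal/mol, by 1.5 kcal/mol.

With 202 pairs of 157 reactions of this class counted, by size, the median move is 5.6 kcal/mol for a barrier and 0.4 kcal/mol for a gap, and eight gaps of ten move by 0.9 kcal/mol or less; 95 of the pairs have a gap that is called at B3LYP-D3(BJ)/def2-SVP: at ωB97M-V/def2-TZVP the order is kept in 73 of these, turned round in none and too close to call in 22; the count holds this pair too.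

Where a further pair of the class comes in, take the gap at B3LYP-D3(BJ)/def2-SVP as the estimate of the gap at ωB97M-V/def2-TZVP, usually to within 0.9 kcal/mol; against a gap's 0.4 kcal/mol, a barrier's own median move is 5.6 kcal/mol: twice as much or more; how true either level is lies outside these numbers.

With 1.5 kcal/mol, the move of this pair's gap lies beyond the 0.9 kcal/mol that eight of ten keep; the pair's order, called at B3LYP-D3(BJ)/def2-SVP, comes too close to call at ωB97M-V/def2-TZVP.

How often such an estimate holds was counted on some computed cases of the class; for further cases it may hold less often.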